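`N#CC/[CH:9]=[CH:3]/[CH2:7][O:4][CH:2]=[CH2:8]>>N#CC[C@@H:9]([CH2:8][CH:2]=[O:4])[CH:3]=[CH2:7]`

`c1coc(/[CH:9]=[CH:3]/[CH2:7][O:4][CH:2]=[CH2:8])n1>>c1coc([C@H:9]([CH2:8][CH:2]=[O:4])[CH:3]=[CH2:7])n1`

The two reactions shown share their class: either one, taken from left to right as drawn, is a Claisen-type [3,3]-sigmatropic rearrangement of an allyl vinyl or allyl aryl ether, sulfide or amine.

The single change between the two structures is the group on C9: the cyanomethyl member carries a cyanomethyl group there, the oxazol-2-yl member an oxazol-2-yl group. On the left-hand side of each reaction stands an open-chain ether: O4 links the vinyl carbons C2 and C8 to the allyl chain of C7, C3 and C9, with double bonds between C2 and C8 and between C3 and C9. On the right-hand side stands an open-chain aldehyde: C2 is the aldehyde carbon, O4 its oxygen, and C3 and C7 make up a terminal vinyl group on C9. The right-hand side has the new bond C8-C9, and O4-C7 is lost. C2-O4 rises to a double bond, C7-C3 rises to a double bond, C8-C2 drops to a single bond and C3-C9 drops to a single bond. These changes are the same in both members. On both sides the varied group stands on C9, an atom whose bonds change. In the cyanomethyl member a methylene carbon is bonded to C9, and the cyano group lies on that methylene carbon. In the oxazol-2-yl member the five-membered ring is bonded to C9 through its carbon between ring oxygen and ring nitrogen.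

Two reaction energies within 1.0 kcal/mol of each other are too close to call; otherwise the more negative one is named as the lower; only the level changes; the reaction energies stay electronic and in the gas phase; for both members the reaction energy is taken between the reactant and the product, each at its lowest located minimum, right-hand side less left-hand side; the four numbers rest on the structures optimised at B3LYP-D3(BJ)/def2-SVP.

At B3LYP/def2-SVP, -14.6 kcal/mol is computed as the reaction energy of the cyanomethyl member, -8.8 kcal/mol as that of the oxazol-2-yl member; the cyanomethyl member's reaction energy is the lower of the two, by 5.8 kcal/mol.

The cyanomethyl member has a reaction energy of -17.5 kcal/mol at B3LYP-D3(BJ)/def2-SVP, the oxazol-2-yl member one of -11.0 kcal/mol: a difference of 6.5 kcal/mol, and the cyanomethyl member lies lower.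

The difference, the oxazol-2-yl member's reaction energy less the cyanomethyl member's, is what a formal exchange would cost or give: the oxazol-2-yl member's reaction forwards together with the cyanomethyl member's backwards.

On going from B3LYP/def2-SVP to B3LYP-D3(BJ)/def2-SVP the reaction energy of the cyanomethyl member shifts by -2.9 kcal/mol, the one of the oxazol-2-yl member by -2.2 kcal/mol; the difference between the two changes by 0.7 kcal/mol, from +5.8 kcal/mol to +6.5 kcal/mol.

In this class, where 1,479 pairs of 1,517 reactions are counted, the median sizes are 1.5 kcal/mol for the shift of a reaction energy and 0.7 kcal/mol for the change of a difference; in eight pairs out of ten the change stays at 1.5 kcal/mol or less; for the 1,088 pairs that can be ranked at B3LYP/def2-SVP, the ranking at B3LYP-D3(BJ)/def2-SVP is the same in 931, reversed in 5 and too close to call in 152; that count includes this pair.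

For a pair of the class that was not counted, take the difference at B3LYP-D3(BJ)/def2-SVP to be its value at B3LYP/def2-SVP: within 1.5 kcal/mol of that value eight times out of ten; the lower member stays the lower in 931 of 1,088 pairs that can be ranked; one reaction energy alone shifts by 1.5 kcal/mol in the median, at least double the 0.7 kcal/mol of a difference; what is measured is the change of level, not the error of either level.

This pair's own difference changes by 0.7 kcal/mol between the two settings, within the rule's 1.5 kcal/mol; the cyanomethyl member stays the lower member, at B3LYP/def2-SVP and at B3LYP-D3(BJ)/def2-SVP.

How often such an estimate holds was counted on some computed cases of the class; for further cases it may hold less often.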